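Take `O=C[C@@H:6]1[CH2:1][N:2]1[N:5]=O>>O=C[CH:6]=[CH2:1].O=[N+:5]=[N-:2]`. The ring of the reactant has three atoms: C1, C6 and N2. C1 is a methylene end, C6 carries the carbonyl group, and N2 carries the nitroso group through N5.

As drawn, from left to right, this step is a cheletropic loss of nitrous oxide from an N-nitrosoaziridine.

What has to change? C6-N2 and C1-N2 both break, and so the ring opens and N2 leaves the two carbons. C6-C1 rises to a double bond, and N2-N5 rises to a double bond as well. The two carbons stay behind in `[CH2:1]=[CH:6]C=O`, with the carbonyl group still on C6, while N2, N5 and the oxygen on N5 leave as `[N-]=[N+]=O`.

How high is the barrier to all this, and is that height one number at all? Before any figure can be given, a convention has to be named: the level is ωB97M-V/def2-TZVP//B3LYP-D3(BJ)/def2-SVP in the gas phase and the energies are given in electronic energy, unless something else is named; a barrier is counted from the reactant at its lowest located minimum. On that footing, the step faces a barrier of 25.8 kcal/mol in electronic energy above the reactant at its lowest located minimum at ωB97M-V/def2-TZVP//B3LYP-D3(BJ)/def2-SVP in the gas phase.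

What becomes of that figure when the bare electronic energy gives way to other kinds of energy? With zero-point energy, the calculation places the step at a barrier of 24.4 kcal/mol in electronic energy with zero-point energy above the reactant at its lowest located minimum at ωB97M-V/def2-TZVP//B3LYP-D3(BJ)/def2-SVP in the gas phase.

The enthalpy of activation is the heat taken up at constant pressure in going from the reactant to the transition state. For this saddle point the calculation arrives at a barrier of 24.4 kcal/mol in enthalpy above the reactant at its lowest located minimum at ωB97M-V/def2-TZVP//B3LYP-D3(BJ)/def2-SVP in the gas phase.

And the free energy? Here the step shows a barrier of 24.4 kcal/mol in free energy (harmonic, 1 atm) above the reactant at its lowest located minimum at ωB97M-V/def2-TZVP//B3LYP-D3(BJ)/def2-SVP in the gas phase. At the level of the geometries, going from electronic energy to free energy (harmonic, 1 atm) at B3LYP-D3(BJ)/def2-SVP in the gas phase lowers the barrier, counted from the reactant at its lowest located minimum, by 1.4 kcal/mol.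

Does the treatment of the low modes touch this? The computed value is a barrier of 24.4 kcal/mol in free energy (low modes after Grimme, 1 atm) above the reactant at its lowest located minimum at ωB97M-V/def2-TZVP//B3LYP-D3(BJ)/def2-SVP in the gas phase.

What about the standard state? The two remaining entries are a barrier of 24.4 kcal/mol in free energy (harmonic, 1 M) above the reactant at its lowest located minimum at ωB97M-V/def2-TZVP//B3LYP-D3(BJ)/def2-SVP in the gas phase and a barrier of 24.4 kcal/mol in free energy (low modes after Grimme, 1 M) above the reactant at its lowest located minimum at ωB97M-V/def2-TZVP//B3LYP-D3(BJ)/def2-SVP in the gas phase.

What if the structures stay as they are and only the method of the single-point energy changes? Then on the geometries optimised at B3LYP-D3(BJ)/def2-SVP, the saddle point's and those of the minima on both sides, the barrier in electronic energy above the reactant at its lowest located minimum in the gas phase comes to 21.0 kcal/mol at B3LYP-D3(BJ)/def2-SVP, 17.9 kcal/mol at B3LYP-D3(BJ)/def2-TZVP, 27.8 kcal/mol at M06-2X/6-311+G(d,p), 27.6 kcal/mol at M06-2X/def2-TZVP and 25.8 kcal/mol at ωB97M-V/def2-TZVP.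

How does each of these stand against the level of the geometries? With the basis set changed, in electronic energy in the gas phase, the change from B3LYP-D3(BJ)/def2-SVP to B3LYP-D3(BJ)/def2-TZVP//B3LYP-D3(BJ)/def2-SVP lowers the barrier, counted from the reactant at its lowest located minimum, by 3.1 kcal/mol. With a different functional, in electronic energy in the gas phase, the change from B3LYP-D3(BJ)/def2-SVP to M06-2X/6-311+G(d,p)//B3LYP-D3(BJ)/def2-SVP raises the barrier, counted from the reactant at its lowest located minimum, by 6.8 kcal/mol, and in electronic energy in the gas phase, the change from B3LYP-D3(BJ)/def2-SVP to M06-2X/def2-TZVP//B3LYP-D3(BJ)/def2-SVP raises the barrier, counted from the reactant at its lowest located minimum, by 6.6 kcal/mol.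

The medium comes last: what does a continuum around the molecule do to the barrier? For the polar solvent, going from the gas phase to a conductor-like polarizable continuum model of acetonitrile at B3LYP-D3(BJ)/def2-SVP, in electronic energy, lowers the barrier, counted from the reactant at its lowest located minimum, by 1.2 kcal/mol, while going from the gas phase to the SMD (solvation model based on density) continuum model of acetonitrile at B3LYP-D3(BJ)/def2-SVP, in electronic energy, moves the barrier, counted from the reactant at its lowest located minimum, by 0.7 kcal/mol, which counts as about the same. For the other solvent, going from the gas phase to a conductor-like polarizable continuum model of toluene at B3LYP-D3(BJ)/def2-SVP, in electronic energy, moves the barrier, counted from the reactant at its lowest located minimum, by 0.7 kcal/mol, which counts as about the same, while going from the gas phase to the SMD (solvation model based on density) continuum model of toluene at B3LYP-D3(BJ)/def2-SVP, in electronic energy, moves the barrier, counted from the reactant at its lowest located minimum, by 0.2 kcal/mol, which counts as about the same.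

Where does the step lead?

The step shows a -31.2 kcal/mol reaction energy in electronic energy between the minima at the two ends of the path at B3LYP-D3(BJ)/def2-SVP in the gas phase.

The path ends with a -28.6 kcal/mol reaction energy in electronic energy between the minima at the two ends of the path at ωB97M-V/def2-TZVP//B3LYP-D3(BJ)/def2-SVP in the gas phase.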